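A: Start with the ring as drawn, `N[c:4]1[n:6][nH][c:9](=O)[n:3]1N`. It has five members. C9 carries the carbonyl oxygen and is bonded to N3 on one side and to the nitrogen that bears hydrogen on the other. N3 carries an amino group. C4 carries another amino group and stands between N3 and N6.

B: And the product?

A: `N/[C:4]([N:6]1N[C:9]1=O)=[N:3]\N`. C9-N6 forms and N3-C9 breaks. C9, N6 and the nitrogen with hydrogen then make a three-membered ring that keeps the carbonyl group. N3 leaves the ring and is drawn with a double bond to C4.

B: So the carbonyl carbon moves from one nitrogen to another. What would one make of that from the drawings alone?

A: The forecaster reasoned that a delocalized ring is given up for a small ring that should be costly to build. It expected the amino groups to help the reactant rather than the product. It also thought that a carbonyl carbon would be poorly suited to bridging two nitrogens, so it expected a very large barrier.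

B: And the place of the saddle point?

A: The forecaster judged that the product would lie high above the reactant, so the transition state should be late. It pictured the small ring as almost closed there.

B: The sequence of the two bonds?

A: The forecaster argued that the old ring bond would have to stretch before C9 could reach across to N6, so breaking should run ahead of forming. It expected no intermediate, and it expected one smooth rise and fall.

B: Then the conventions, before any value.

A: For the energies, the level is B3LYP-D3(BJ)/def2-SVP in the gas phase and the energies are given in electronic energy, unless something else is named; a barrier is counted from the minimum at the reactant end of the path. For the bonds, bond orders are Wiberg bond orders in the IAO basis.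

B: Where do the reacting atoms stand at the top?

A: C9, N3, C4 and N6 make up a ring of four atoms there, and at 56% of the stretch of the path in which the bonds change the electronic energy at B3LYP-D3(BJ)/def2-SVP in the gas phase is 84.3 kcal/mol above the minimum at the reactant end of the path, with C9-N6 at 1.65 Å (bond order 0.59), N3-C9 at 1.86 Å (0.44).

B: That top is the saddle point itself?

A: Yes, the transition state comes at 56% of the stretch of the path in which the bonds change. On its position, the blind forecast that the transition state would be late does not hold: judged by how far the bond changes have come, the transition state is central.

B: Which of the two bonds goes ahead?

A: The forecast that N3-C9 would change before C9-N6 along the path stays open: the calculation does not settle it.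

B: Now the height of the climb.

A: The calculation finds a barrier of 84.3 kcal/mol in electronic energy above the minimum at the reactant end of the path at B3LYP-D3(BJ)/def2-SVP in the gas phase. On the same geometries the second method yields a barrier of 80.2 kcal/mol in electronic energy above the minimum at the reactant end of the path at ωB97M-V/def2-TZVP//B3LYP-D3(BJ)/def2-SVP in the gas phase.

B: Against what was said beforehand?

A: As for the height, the blind forecast of 70.0 kcal/mol for the barrier in electronic energy above the minimum at the reactant end of the path at B3LYP-D3(BJ)/def2-SVP in the gas phase came out 14.3 kcal/mol too low.

B: What is there to look at beyond the top?

A: The separation of N3 from C9, and the new contact within the small ring, close to the end of the stretch: at 99% of the stretch of the path in which the bonds change the electronic energy at B3LYP-D3(BJ)/def2-SVP in the gas phase is 69.6 kcal/mol above the minimum at the reactant end of the path, with C9-N6 at 1.41 Å (bond order 0.93), N3-C9 at 2.37 Å (0.05).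

B: Is there any break in the profile between the ends?

A: Concerning the profile, the blind forecast that the path would run in one stage holds: the path runs in one stage.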